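The bonds that have to be made and broken, named here by their atom labels, are read from the labelled step `COC(=O)[C:4](/[CH:1]=[N:5]/c1cccc([N+](=O)[O-])c1)=[N+:9]=[N-:8]>>COC(=O)[c:4]1[cH:1][n:5](-c2cccc([N+](=O)[O-])c2)[n:8][n:9]1`. The step drawn here, read from left to right, is a ring closure of an alpha-diazoimine to a 1,2,3-triazole. N5-N8 is the new bond on the product side: it joins the imine nitrogen N5 to N8, the terminal nitrogen of the diazo group. The reactant is an open chain in which the diazo carbon C4 is bonded to the imine carbon C1. As drawn, N9 carries a formal positive charge and N8 a formal negative charge. The product is the triazole, a five-membered ring of two carbons and three nitrogens, and no ring atom carries a formal charge. No atom leaves the molecule and no connection between two atoms is cut, so reactant and product are isomers. The other changes are changes of drawn bond type, read from a Kekulé drawing of the triazole. N5-C1, the imine double bond, drops to a single bond. C1-C4, single in the reactant, rises to a double bond. The double bond between the diazo carbon and its inner nitrogen drops to a single bond. N8 and N9 bear no substituent on either side. N5 holds a nitrophenyl group, with the nitro group meta to the ring carbon bound to N5. C4 holds a methyl ester group, and C1 holds one hydrogen. The class is one in which one molecule becomes another; a single level serves throughout, B3LYP-D3(BJ)/def2-SVP in the gas phase, for geometries and harmonic frequencies too; both reaction energies are differences between the reactant and the product, each at its lowest located minimum, product side less reactant side; free energies are for ideal gases at 298.15 K, each species at 1 atm. In electronic energy the reaction energy is -12.0 kcal/mol, in free energy -9.2 kcal/mol: this step's correction comes to +2.8 kcal/mol. By itself the entropy term is +1.7 kcal/mol: no molecule is gained or lost, so little free motion is traded for vibration or back; the remaining +1.1 kcal/mol of the correction comes from zero-point energy and thermal enthalpy. Class aside, over 14,077 computed steps in which one molecule becomes another, none larger than 26 non-hydrogen atoms, the median correction is 0.0 kcal/mol, four in five from -1.7 kcal/mol to +2.8 kcal/mol; for a step whose class is not counted, that gives: the electronic reaction energy as it stands, margin 2.8 kcal/mol. Within the class, over 92 counted steps, the correction has its median at +3.1 kcal/mol; +2.3 kcal/mol to +3.7 kcal/mol holds four of five; this step's own correction lies inside that range. To estimate the reaction energy in free energy of a further step of this class, add 3.1 kcal/mol to its electronic reaction energy and allow 0.8 kcal/mol, as far as that range reaches from the median; a margin here is on the correction alone, not on the reaction energy's own accuracy. Worked on this step, the rule by the count of molecules keeps -12.0 kcal/mol; computed: -9.2 kcal/mol; 2.8 kcal/mol apart, inside the count's margin of 2.8 kcal/mol. By the class's rule the estimate is -12.0 kcal/mol plus 3.1 kcal/mol, or -8.9 kcal/mol: a gap of 0.3 kcal/mol to the computed -9.2 kcal/mol, inside that rule's margin of 0.8 kcal/mol; on this step the class's rule is the closer of the two.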